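On the board we have `C[C:10]#[N+:9][CH-:7][C:5](C(F)(F)F)=[C:8](C)[CH3:6]>>C/[CH:10]=[N:9]/[CH:7]=[C:5](/C(F)(F)F)[C:8](C)=[CH2:6]`, and we start from the bonds: H6-C6 has to break and H6-C10 has to form. As drawn, from left to right, this step is a [1,6] shift of hydrogen from a methyl group, cis to the dipole on the far carbon of the vinyl group, to the nitrile carbon of a C-vinyl nitrile ylide, giving a 2-azatriene.

Reading on along the drawing, C6-C8 rises to a double bond, C5-C7 rises to a double bond, C8-C5 drops to a single bond and N9-C10 drops from a triple to a double bond. C5 carries the trifluoromethyl group in both structures, and C8 and C10 each hold a methyl group in both. We have the saddle point and the minima on both sides optimised at B3LYP-D3(BJ)/def2-SVP, and every other level on our board is a single point on those geometries. Two questions stand open for us. How high is the saddle point that carries H6 from C6 to C10? And how far does that number differ from one level to another?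

Before we write any energy, here the level is B3LYP-D3(BJ)/def2-SVP in the gas phase, energies are told in electronic energy and a barrier is measured from the reactant at its lowest located minimum, save where something else is named. For the passage of H6, the calculation gives a barrier of 9.0 kcal/mol at B3LYP-D3(BJ)/def2-SVP in the gas phase, in electronic energy, above the reactant at its lowest located minimum.

Now we change the level and leave the geometries alone. Our next line carries a barrier of 10.3 kcal/mol at B3LYP/6-31G(d)//B3LYP-D3(BJ)/def2-SVP in the gas phase, in electronic energy, above the reactant at its lowest located minimum. The line after it holds a barrier of 9.2 kcal/mol at B3LYP-D3(BJ)/6-31G(d)//B3LYP-D3(BJ)/def2-SVP in the gas phase, in electronic energy, above the reactant at its lowest located minimum. With another functional on the board, we write a barrier of 11.8 kcal/mol at M06-2X/6-31G(d)//B3LYP-D3(BJ)/def2-SVP in the gas phase, in electronic energy, above the reactant at its lowest located minimum. Then we turn to another basis set and find a barrier of 10.2 kcal/mol at B3LYP-D3(BJ)/def2-TZVP//B3LYP-D3(BJ)/def2-SVP in the gas phase, in electronic energy, above the reactant at its lowest located minimum.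

What about the two ends of the path? How does the product stand against the reactant? We begin with a reaction energy of -22.6 kcal/mol at B3LYP-D3(BJ)/def2-SVP in the gas phase, in electronic energy, between the reactant and the product, each at its lowest located minimum. The second line has a reaction energy of -24.5 kcal/mol at B3LYP/6-31G(d)//B3LYP-D3(BJ)/def2-SVP in the gas phase, in electronic energy, between the reactant and the product, each at its lowest located minimum. Its neighbour has a reaction energy of -24.2 kcal/mol at B3LYP-D3(BJ)/6-31G(d)//B3LYP-D3(BJ)/def2-SVP in the gas phase, in electronic energy, between the reactant and the product, each at its lowest located minimum. For the other functional we note a reaction energy of -25.9 kcal/mol at M06-2X/6-31G(d)//B3LYP-D3(BJ)/def2-SVP in the gas phase, in electronic energy, between the reactant and the product, each at its lowest located minimum. The line for the other basis set carries a reaction energy of -23.7 kcal/mol at B3LYP-D3(BJ)/def2-TZVP//B3LYP-D3(BJ)/def2-SVP in the gas phase, in electronic energy, between the reactant and the product, each at its lowest located minimum.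

Now we set each barrier against the one at the level of the geometries, taking the lines in the order we wrote them. We begin with the level that has no dispersion term in its name: from B3LYP-D3(BJ)/def2-SVP to B3LYP/6-31G(d)//B3LYP-D3(BJ)/def2-SVP the barrier, counted from the reactant at its lowest located minimum, rises by 1.3 kcal/mol; both barriers are in electronic energy in the gas phase. Its partner on the next line comes now: from B3LYP-D3(BJ)/def2-SVP to B3LYP-D3(BJ)/6-31G(d)//B3LYP-D3(BJ)/def2-SVP the barrier, counted from the reactant at its lowest located minimum, moves by 0.2 kcal/mol: the two values count as about the same; both barriers are in electronic energy in the gas phase. For the other functional, from B3LYP-D3(BJ)/def2-SVP to M06-2X/6-31G(d)//B3LYP-D3(BJ)/def2-SVP the barrier, counted from the reactant at its lowest located minimum, rises by 2.8 kcal/mol; both barriers are in electronic energy in the gas phase. Our last line remains, the one with the other basis set: from B3LYP-D3(BJ)/def2-SVP to B3LYP-D3(BJ)/def2-TZVP//B3LYP-D3(BJ)/def2-SVP the barrier, counted from the reactant at its lowest located minimum, rises by 1.2 kcal/mol; both barriers are in electronic energy in the gas phase.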